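`C[CH:4]=[N+:7]=[N-:3].c1cc(C[C:1]#[CH:6])co1`

Study note, to keep for later. The ring to watch at the saddle point has five atoms, C4, N7, N3, C1 and C6, and the step as drawn is `C[CH:4]=[N+:7]=[N-:3].c1cc(C[C:1]#[CH:6])co1>>C[C@@H:4]1[N:7]=[N:3][C:1](Cc2ccoc2)=[CH:6]1`.

As drawn, from left to right, this step is a 1,3-dipolar cycloaddition of a diazo compound to an alkyne.

Reading the left side: C4 carries a methyl group and one hydrogen and is doubly bonded to N7, the central nitrogen, while N3 is the terminal nitrogen with the negative formal charge. On the alkyne, C6 is the terminal carbon with its hydrogen, and C1 carries a methylene group linked to a furan ring. Two bonds form, C4-C6 and N3-C1. C4-N7 drops to a single bond. C6-C1 is drawn triple on the left and double on the right. The furan ring is drawn alike on both sides.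

The saddle point and the minima on both sides were optimised at B3LYP-D3(BJ)/def2-SVP, and every other level here is a single point on those geometries. Open questions: how high is this saddle point at the geometry's own level? What does each other level give for it? What reaction energy does each level give? And how far does each barrier stand from the one at the geometry's own level?

For the energies in these notes, unless something else is named, barriers are counted from the separated molecules and given in electronic energy, in the gas phase, at B3LYP-D3(BJ)/def2-SVP. The starting value is a barrier of 10.9 kcal/mol in electronic energy above the separated molecules at B3LYP-D3(BJ)/def2-SVP in the gas phase. Now the basis set, with the functional unchanged: on those same geometries the calculation gives a barrier of 12.8 kcal/mol in electronic energy above the separated molecules at B3LYP-D3(BJ)/def2-TZVP//B3LYP-D3(BJ)/def2-SVP in the gas phase. A second functional comes with two basis sets, and the pair opens with a barrier of 12.6 kcal/mol in electronic energy above the separated molecules at M06-2X/6-31G(d)//B3LYP-D3(BJ)/def2-SVP in the gas phase. Its partner comes out at a barrier of 13.8 kcal/mol in electronic energy above the separated molecules at M06-2X/6-311+G(d,p)//B3LYP-D3(BJ)/def2-SVP in the gas phase. The third functional on my list brings a barrier of 16.0 kcal/mol in electronic energy above the separated molecules at ωB97X-D/def2-TZVP//B3LYP-D3(BJ)/def2-SVP in the gas phase.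

Now the reaction energies, level by level in that order. The geometry's own level has a reaction energy of -58.1 kcal/mol in electronic energy between the separate, relaxed molecules of the two sides at B3LYP-D3(BJ)/def2-SVP in the gas phase. The second basis set has a reaction energy of -53.4 kcal/mol in electronic energy between the separate, relaxed molecules of the two sides at B3LYP-D3(BJ)/def2-TZVP//B3LYP-D3(BJ)/def2-SVP in the gas phase. The second functional's pair starts with a reaction energy of -63.7 kcal/mol in electronic energy between the separate, relaxed molecules of the two sides at M06-2X/6-31G(d)//B3LYP-D3(BJ)/def2-SVP in the gas phase. Its partner has a reaction energy of -58.6 kcal/mol in electronic energy between the separate, relaxed molecules of the two sides at M06-2X/6-311+G(d,p)//B3LYP-D3(BJ)/def2-SVP in the gas phase. The third functional ends the list with a reaction energy of -59.6 kcal/mol in electronic energy between the separate, relaxed molecules of the two sides at ωB97X-D/def2-TZVP//B3LYP-D3(BJ)/def2-SVP in the gas phase.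

Back to the saddle point, this time as shifts against the geometry's own level. For the basis set alone, going from B3LYP-D3(BJ)/def2-SVP to B3LYP-D3(BJ)/def2-TZVP//B3LYP-D3(BJ)/def2-SVP, in electronic energy in the gas phase, raises the barrier, counted from the separated molecules, by 1.9 kcal/mol. For the second functional's pair, going from B3LYP-D3(BJ)/def2-SVP to M06-2X/6-31G(d)//B3LYP-D3(BJ)/def2-SVP, in electronic energy in the gas phase, raises the barrier, counted from the separated molecules, by 1.7 kcal/mol, and going from B3LYP-D3(BJ)/def2-SVP to M06-2X/6-311+G(d,p)//B3LYP-D3(BJ)/def2-SVP, in electronic energy in the gas phase, raises the barrier, counted from the separated molecules, by 2.9 kcal/mol. For the third functional, going from B3LYP-D3(BJ)/def2-SVP to ωB97X-D/def2-TZVP//B3LYP-D3(BJ)/def2-SVP, in electronic energy in the gas phase, raises the barrier, counted from the separated molecules, by 5.1 kcal/mol.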